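This case begins with what a forecaster could see and what it could not. It had the structures, the bonds that change, the level and the medium, and it had no number from the calculation. The reaction as drawn is `FC(F)[CH2:9][OH:8].CC(=O)OC[CH:7]=[O:2]>>FC(F)[CH:9]=[O:8].CC(=O)OC[CH2:7][OH:2]`.

As drawn, from left to right, this step is an uncatalysed transfer of two hydrogens from an alcohol to a carbonyl group. Partner A is `[OH:8][CH2:9]C(F)F`, which bears H8, H9, O8 and C9, and partner B is `CC(=O)OC[CH:7]=[O:2]`, which bears O2 and C7. In partner A, H8 sits on O8 and H9 on C9, and C9 is joined to a carbon that carries two fluorines. In partner B, O2 is the carbonyl oxygen on C7, and the carbon next to C7 carries the ester group. Two bonds break, H9-C9 and O8-H8, and two form, H9-C7 and H8-O2. C9-O8 rises to a double bond and C7-O2 drops to a single bond. The products as drawn are `O=CC(F)F` and `CC(=O)OCCO`.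

The forecaster pictured H8 moving to O2 as a proton and H9 moving to C7 as a hydride-like unit, both in one concerted passage. It reasoned that the cost would lie almost entirely in bringing two hydrogens into bridging positions. The forecaster reasoned that the two fluorines would make H9 a poor donor from C9. It thought that they would also destabilise the carbonyl group formed at C9. It judged that the group on C7 would activate the accepting carbonyl too mildly to offset this. The forecaster concluded that the exchange would be uphill. It inferred that the transition state would sit on the product side, with the hydride shift advanced and H8 mostly bound to O2. The forecaster expected the fluorines to push the barrier upward. It expected the forming H8-O2 bond to be short and the breaking O8-H8 bond to be elongated.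

The calculation locates a saddle point with a single imaginary frequency of 1462i cm-1. The motion in this mode is spread over the four bonds that the drawing names. Of the stretching of the four forming and breaking bonds in the imaginary mode, O8-H8 makes up 33%, while of the stretching of the four forming and breaking bonds in the imaginary mode, H8-O2 makes up 31%. For the hydrogen moving between the two carbons, of the stretching of the four forming and breaking bonds in the imaginary mode, H9-C7 makes up 18%, and of the stretching of the four forming and breaking bonds in the imaginary mode, H9-C9 makes up 18%.

Before any energy, the convention: unless something else is named, barriers are counted from the complex of the two partners and given in electronic energy, in the gas phase, at M06-2X/def2-TZVP//B3LYP-D3(BJ)/def2-SVP. The climb has two figures in the calculation. One is a 21.6 kcal/mol barrier in electronic energy above the separated molecules at B3LYP-D3(BJ)/def2-SVP in the gas phase. The other is a 35.2 kcal/mol barrier in electronic energy above the complex of the two partners at M06-2X/def2-TZVP//B3LYP-D3(BJ)/def2-SVP in the gas phase. The blind forecast of 39.0 kcal/mol for the barrier in electronic energy above the complex of the two partners at M06-2X/def2-TZVP//B3LYP-D3(BJ)/def2-SVP in the gas phase turned out 3.8 kcal/mol too high. Next comes a reaction energy that comes to 4.0 kcal/mol in electronic energy between the minima at the two ends of the path at M06-2X/def2-TZVP//B3LYP-D3(BJ)/def2-SVP in the gas phase.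

Reaching the saddle point has a cost for each partner. The electronic distortion energy of partner B at B3LYP-D3(BJ)/def2-SVP in the gas phase, 16.5 kcal/mol, is smaller than that of partner A, 52.1 kcal/mol. Against this cost stands an electronic interaction energy of -47.1 kcal/mol between the two distorted partners at the transition state at B3LYP-D3(BJ)/def2-SVP in the gas phase.

The geometry of the two transfers can now be read. H8 starts on O8 with an O8-H8 distance of 0.97 Å at the reactant end of the path and ends on O2 with an H8-O2 distance of 0.97 Å at the product end of the path. The optimised structure has an H8-O2 distance of 1.18 Å at the transition state. The forecast of 1.10 Å for H8-O2 turned out 0.08 Å too short, which counts as a hit. For the bond that H8 leaves, the same structure has an O8-H8 distance of 1.21 Å. The forecast of 1.38 Å for O8-H8 turned out 0.17 Å too long. H9 leaves C9 and arrives at C7, and the saddle point holds it with an H9-C9 distance of 1.33 Å and an H9-C7 distance of 1.33 Å.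

Charges are IAO charges and bond orders are Wiberg bond orders in the IAO basis, at B3LYP-D3(BJ)/def2-SVP. Around H8 the structure shows H8-O2 with a bond order of 0.45 at the transition state and O8-H8 with a bond order of 0.42. Around H9 it shows H9-C7 with a bond order of 0.46 and H9-C9 with a bond order of 0.46. Between the heavy atoms stand C9-O8 with a bond order of 1.33 and C7-O2 with a bond order of 1.31.

How far have the bonds come between the two ends of the path? The four forming and breaking bonds have made 50% of their change in bond order on average, with a synchronicity of 0.99 at the transition state. The blind forecast that the transition state would be late does not hold: the transition state is central.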